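`C#[CH:4].C[C:9](C)=[CH:6]N`

The bonds to be made and broken, C6-C4, C9-H4 and C4-H4, can all be read from the drawing: `C#[CH:4].C[C:9](C)=[CH:6]N>>C#[C:4][CH:6](N)[CH:9](C)C`. A class here gathers steps in which the same bonds change; in this step a carbon-carbon bond forms, a carbon-hydrogen bond forms, a carbon-hydrogen bond breaks and a carbon-carbon double bond becomes a single bond; its fellow members are steps that start from two molecules, from a public data set, recomputed here. Membership goes by the changing bonds and by which of them share an atom, not by what else the molecules bear; the largest member has 10 non-hydrogen atoms.

One partner is ethyne, two carbons joined by a triple bond, each carrying one hydrogen. C4 is one of those carbons, and H4 is the hydrogen on it. The other partner is an enamine. Its C9 and C6 are joined by a double bond; C9 carries two methyl groups, and C6 carries one hydrogen and an amino group, whose nitrogen has two hydrogens of its own. No atom in either molecule carries a formal charge as drawn. On the ethyne side, C4-H4 breaks. On the enamine side, C9-C6 drops to a single bond. H4 ends up on C9, where the new C9-H4 bond forms, and C4 joins C6, where the new C6-C4 bond forms. At the saddle point the reacting atoms C4, H4, C9 and C6 form a ring of four atoms. In the product, C6 bears the ethynyl group along with its amino group and hydrogen, and C9 bears the former H4 along with its two methyl groups.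

Both barriers are electronic energies in the gas phase, counted from the separated molecules, on geometries from B3LYP-D3(BJ)/def2-SVP. Between B3LYP-D3(BJ)/def2-SVP and ωB97M-V/def2-TZVP this step's barrier moves by +1.2 kcal/mol: from 50.8 kcal/mol to 52.0 kcal/mol. The 86 steps of its class computed alike show +3.6 kcal/mol in the median for that change, eight of ten between +1.1 kcal/mol and +5.8 kcal/mol: this step lies inside that span. The rule to carry over to a next step of this class computed alike: barrier at B3LYP-D3(BJ)/def2-SVP plus the class's median gives the barrier at ωB97M-V/def2-TZVP, within 2.5 kcal/mol for eight of ten or more of the steps counted. If nothing is added, this step's barrier at B3LYP-D3(BJ)/def2-SVP is 1.2 kcal/mol off the one at ωB97M-V/def2-TZVP; adding the median gives 54.4 kcal/mol and leaves 2.4 kcal/mol: within the allowance; here the barrier at B3LYP-D3(BJ)/def2-SVP taken as it is lies nearer than the sum. This step is itself among the 86 steps counted.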